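Methyl member: `C=CC[N+:5](=[CH2:3])[O-:2].C[C:1]#[CH:9]>>C=CC[N:5]1[CH2:3][CH:9]=[C:1](C)[O:2]1`

3-pyridyl member: `C=CC[N+:5](=[CH2:3])[O-:2].c1cncc([C:1]#[CH:9])c1>>C=CC[N:5]1[CH2:3][CH:9]=[C:1](c2cccnc2)[O:2]1`

Each of the two reactions drawn here, read from left to right, is a 1,3-dipolar cycloaddition of a nitrone to an alkyne.

One change separates the two structures: the group on C1. The alkyne of the methyl member is propyne, with a methyl group on C1. The alkyne of the 3-pyridyl member has a pyridine ring on C1, bonded through a ring carbon with one ring carbon between it and the ring nitrogen. In both members C9 is the other alkyne carbon and carries a hydrogen. The nitrone is the same molecule in both: C3 is a methylene carbon double-bonded to N5, N5 holds a formal positive charge and an allyl group, and O2 on N5 holds a formal negative charge. Two bonds form, C3-C9 and O2-C1, and no bond breaks. C3-N5 drops to a single bond, and the C9-C1 triple bond becomes a double bond. The changed group stands directly on C1, an atom that gains a bond. Each product is a neutral five-membered ring, running N5, C3, C9, C1, O2, with the allyl group on N5 and the methyl or 3-pyridyl group on C1.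

The two barriers have one kind of zero: the separated molecules; a gap is called only where it is larger than 1.0 kcal/mol; one set of geometries, from the gas phase, serves both media; the kind of energy and the level stay the same throughout: electronic energy, at B3LYP-D3(BJ)/def2-SVP.

In the gas phase the barrier is 7.7 kcal/mol for the methyl member and 6.1 kcal/mol for the 3-pyridyl member, a gap of 1.6 kcal/mol with the 3-pyridyl member as the lower.

The methyl member comes to a barrier of 9.9 kcal/mol in a conductor-like polarizable continuum model of toluene, the 3-pyridyl member to one of 7.7 kcal/mol; the 3-pyridyl member's is the lower by 2.2 kcal/mol.

From the gas phase to the conductor-like model of toluene the methyl member's barrier moves by +2.2 kcal/mol and the 3-pyridyl member's by +1.6 kcal/mol; the 3-pyridyl member's barrier less the methyl member's makes a gap of -1.6 kcal/mol before the change and of -2.2 kcal/mol after, a move of 0.6 kcal/mol.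

Taking the counted pairs of the class together, 266 pairs of 274 reactions, barriers move by 2.2 kcal/mol in the median, gaps by 0.2 kcal/mol, each taken without its sign; in eight of ten pairs the gap moves by 0.4 kcal/mol at most; of the 183 pairs whose gap is called in the gas phase, the order is kept in the conductor-like model of toluene by 173, turned round by none and too close to call for 10; this pair is among those counted.

Turning to a further pair of the class, the gap in the conductor-like model of toluene is usually found within 0.4 kcal/mol of the gap in the gas phase; the barriers themselves move at least twice as far: 2.2 kcal/mol in the median against 0.2 kcal/mol; these numbers are on the change of medium alone, not on how true the continuum model is.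

This pair's gap moves by 0.6 kcal/mol, beyond the 0.4 kcal/mol that eight of ten keep; and the order stands: the lower barrier is the 3-pyridyl member's in the gas phase and in the conductor-like model of toluene.

How often such an estimate holds was counted on some computed cases of the class; for further cases it may hold less often.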